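In the reaction `C[c:9]1o[c:7](C)[cH:4][cH:8]1.COC(=O)C[CH:2]=[O:5]>>COC(=O)C[C@@H:2]1[C@:9]2(C)O[C@@:7](C)([CH:4]=[CH:8]2)[O:5]1`, C9 and C7 of the five-membered ring each carry a methyl group and flank the ring oxygen, while C4 and C8 each carry a hydrogen. In the other molecule, C2 carries a hydrogen and a methylene group that leads on to the ester group, and C2 is doubly bonded to O5. As drawn, from left to right, this step is a hetero-Diels-Alder reaction of a diene with a heterodienophile. Two bonds form, C9-C2 and C7-O5. C2-O5 drops to a single bond, C9-C8 and C4-C7 each drop to a single bond, and C8-C4 rises to a double bond. At the transition state the reacting atoms form a ring of six atoms, and its shape is exo.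

How high is this saddle point? And when one speaks of the barrier of this step, which number is meant? In what follows, energies are given in electronic energy at ωB97M-V/def2-TZVP//B3LYP-D3(BJ)/def2-SVP in the gas phase and a barrier is counted from the separated molecules, unless something else is named. For this saddle point the calculation finds a barrier that comes to 21.3 kcal/mol in electronic energy above the separated molecules at ωB97M-V/def2-TZVP//B3LYP-D3(BJ)/def2-SVP in the gas phase.

The same saddle point can be quoted in other kinds of energy, and the zero-point term comes next. Its inclusion leads to a barrier that comes to 23.2 kcal/mol in electronic energy with zero-point energy above the separated molecules at ωB97M-V/def2-TZVP//B3LYP-D3(BJ)/def2-SVP in the gas phase. At the geometry level, going from electronic energy to electronic energy with zero-point energy at B3LYP-D3(BJ)/def2-SVP in the gas phase raises the barrier, counted from the separated molecules, by 1.9 kcal/mol.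

The next kind is enthalpy, for which the computed figure is a barrier that comes to 22.3 kcal/mol in enthalpy above the separated molecules at ωB97M-V/def2-TZVP//B3LYP-D3(BJ)/def2-SVP in the gas phase. On the same comparison, going from electronic energy to enthalpy at B3LYP-D3(BJ)/def2-SVP in the gas phase moves the barrier, counted from the separated molecules, by 1.0 kcal/mol: the two values count as about the same.

Free energy is the next kind to examine, and the calculation arrives at a barrier that comes to 36.5 kcal/mol in free energy (harmonic, 1 atm) above the separated molecules at ωB97M-V/def2-TZVP//B3LYP-D3(BJ)/def2-SVP in the gas phase. Going from electronic energy to free energy (harmonic, 1 atm) at B3LYP-D3(BJ)/def2-SVP in the gas phase raises the barrier, counted from the separated molecules, by 15.2 kcal/mol.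

How does the treatment of the low modes enter? A second treatment of those modes yields a barrier that comes to 37.2 kcal/mol in free energy (low modes after Grimme, 1 atm) above the separated molecules at ωB97M-V/def2-TZVP//B3LYP-D3(BJ)/def2-SVP in the gas phase.

A standard state is the reference concentration at which a free energy is quoted, the concentration that every dissolved species is taken to have. With that reference, the harmonic treatment yields a barrier that comes to 34.6 kcal/mol in free energy (harmonic, 1 M) above the separated molecules at ωB97M-V/def2-TZVP//B3LYP-D3(BJ)/def2-SVP in the gas phase. The second treatment of the low modes, with the same reference, yields a barrier that comes to 35.3 kcal/mol in free energy (low modes after Grimme, 1 M) above the separated molecules at ωB97M-V/def2-TZVP//B3LYP-D3(BJ)/def2-SVP in the gas phase.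

Where does the step lead? The step has a 2.5 kcal/mol reaction energy in electronic energy between the minima at the two ends of the path at ωB97M-V/def2-TZVP//B3LYP-D3(BJ)/def2-SVP in the gas phase. The path has an 11.2 kcal/mol reaction energy in electronic energy between the minima at the two ends of the path at B3LYP-D3(BJ)/def2-SVP in the gas phase.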